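`C[C:5]1(C)[CH:6]=[C:2](c2cc(F)cc(F)c2)[CH:3]=[CH:7][S:8]1>>C[C:5](C)=[CH:6]/[C:2](c1cc(F)cc(F)c1)=[CH:3]\[CH:7]=[S:8]`

`C[C:5]1(C)[CH:6]=[C:2](c2ccoc2)[CH:3]=[CH:7][S:8]1>>C[C:5](C)=[CH:6]/[C:2](c1ccoc1)=[CH:3]\[CH:7]=[S:8]`

One class holds both reactions shown: taken from left to right as drawn, either one is a six-electron ring opening of a 2H-thiopyran, in which the bond from sulfur to the saturated ring carbon breaks, to an open-chain thiocarbonyl compound with a cis middle double bond.

Single change between the two structures: the group on C2 is a 3,5-difluorophenyl ring in the 3,5-difluorophenyl member and a 3-furyl ring in the 3-furyl member. The 3,5-difluorophenyl ring has six carbons and two fluorine atoms, each fluorine meta to the ring carbon bound to C2. The 3-furyl ring has five atoms, one of them oxygen, and its ring carbon bound to C2 is one atom removed from that oxygen.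

Left-hand side, both members: a six-membered ring of S8, C5, C6, C2, C3 and C7. C5 carries two methyl groups, and S8 is bound to both C5 and C7. Double bonds lie between C6 and C2 and between C3 and C7. Right-hand side, both members: an open chain running C5, C6, C2, C3, C7, S8, with S8 as the thiocarbonyl sulfur at its end.

Bond changes, same for both members: S8-C5 breaks. C5-C6, C2-C3 and S8-C7 each rise to a double bond. C6-C2 and C3-C7 each drop to a single bond. No two atoms unbonded on the left-hand side become bonded on the right-hand side.

Where the group sits: on C2 on both sides, so directly on an atom whose bonds change. Two bonds separate C2 from C5, and three separate it from S8.

Neither the kind of energy nor the level changes: each number is an electronic reaction energy at B3LYP-D3(BJ)/def2-SVP; lower means more negative or less positive, and a lower member is named only where the two differ by more than 1.0 kcal/mol; a reaction energy is, for both members, the difference between the reactant and the product, each at its lowest located minimum, left-hand side subtracted from right-hand side; the four numbers rest on the structures optimised in the gas phase.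

In the gas phase the reaction energy of the 3,5-difluorophenyl member is 13.2 kcal/mol and that of the 3-furyl member 11.6 kcal/mol; the difference comes to 1.6 kcal/mol, and the lower value belongs to the 3-furyl member.

In a conductor-like polarizable continuum model of acetonitrile, 11.7 kcal/mol is computed as the reaction energy of the 3,5-difluorophenyl member, 9.9 kcal/mol as that of the 3-furyl member; the 3-furyl member's reaction energy is the lower of the two, by 1.8 kcal/mol.

The difference, the 3-furyl member's reaction energy less the 3,5-difluorophenyl member's, is what a formal exchange would cost or give: the 3-furyl member's reaction forwards together with the 3,5-difluorophenyl member's backwards.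

The step from the gas phase to the conductor-like model of acetonitrile changes the reaction energy of the 3,5-difluorophenyl member by -1.5 kcal/mol and that of the 3-furyl member by -1.7 kcal/mol: the difference goes from -1.6 kcal/mol to -1.8 kcal/mol, a change of 0.2 kcal/mol.

The count for this class covers 222 pairs built from 205 reactions: by size, reaction energies shift by 1.5 kcal/mol in the median and differences change by 0.6 kcal/mol; eight in ten differences change by no more than 1.3 kcal/mol; of 181 pairs with a lower member in the gas phase, that member is still the lower in the conductor-like model of acetonitrile in 173, the other one in none, and the call is too close in 8; that count includes this pair.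

If a further pair from the class is to be judged, no correction is applied: the difference in the gas phase is taken over in the conductor-like model of acetonitrile, and eight times out of ten that misses by 1.3 kcal/mol or less; in 173 of the 181 ranked pairs the lower member stays the same; one reaction energy alone shifts by 1.5 kcal/mol in the median, at least double the 0.6 kcal/mol of a difference; what is measured is the change of medium, not the error of the continuum model.

This pair: a change of 0.2 kcal/mol in the difference, within the 1.3 kcal/mol that covers eight pairs in ten; in the gas phase as in the conductor-like model of acetonitrile, the lower reaction energy belongs to the 3-furyl member.

How often such an estimate holds was counted on some computed cases of the class; for further cases it may hold less often.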